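Bonds to make and break, by label, in `C/[N:1]=[CH:9]/[CH:3]=[CH:7]\[O:2][C:8](=O)C1OCCO1>>C[N:1](/[CH:9]=[CH:3]\[CH:7]=[O:2])[C:8](=O)C1OCCO1`: N1-C8 forms and O2-C8 breaks. The step drawn here, read from left to right, is a 1,5-shift of an acyl group from oxygen to nitrogen.

The left side is one molecule holding an imine and an enol ester. N1 is the imine nitrogen: it carries a methyl group and is drawn double to C9. O2 is the ester's single-bonded oxygen, joined to the alkene carbon C7 and to the carbonyl carbon C8. The chain N1, C9, C3, C7, O2 counts five atoms, and its C3-C7 double bond is drawn cis, with C9 and O2 on one side. C8 bears the carbonyl oxygen and a dioxolane ring, attached through the ring carbon that lies between the two ring oxygens.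

The right side is again one molecule, an amide that also holds an unsaturated aldehyde. N1 is now bonded to the methyl carbon, C9 and C8, which makes C8 an amide carbonyl carbon. O2 is the aldehyde oxygen on C7. Along the chain, N1-C9 drops to a single bond, C9-C3 rises to a double bond, C3-C7 drops to a single bond, and C7-O2 rises to a double bond. The C9-C3 double bond of the product is drawn cis, with N1 and C7 on one side.

The two reaction energies told here are taken between the reactant and the product, each at its lowest located minimum, as the product side's energy less the reactant side's; in this class one molecule becomes another; a single level serves throughout, B3LYP-D3(BJ)/def2-SVP in the gas phase, for geometries and harmonic frequencies too; free energies are for ideal gases at 298.15 K, each species at 1 atm. For this step the calculation gives a reaction energy of -8.6 kcal/mol in electronic energy and of -7.7 kcal/mol in free energy: its correction is +0.9 kcal/mol. The entropy term alone comes to +0.3 kcal/mol: as many molecules leave as entered, and what changes is mostly vibration; the remaining +0.6 kcal/mol of the correction comes from zero-point energy and thermal enthalpy. Leaving the class aside and counting all 14,077 computed steps in which one molecule becomes another, none larger than 26 non-hydrogen atoms, the corrections centre on a median of 0.0 kcal/mol, with four in five between -1.7 kcal/mol and +2.8 kcal/mol; a step of an unknown class can go by its electronic reaction energy alone, give or take 2.8 kcal/mol. In this class by itself 156 steps are counted: a median correction of +1.4 kcal/mol, with four in five from +0.5 kcal/mol to +2.4 kcal/mol; the step told here stands inside that range. On a further step of the class the estimate of the reaction energy in free energy is its electronic reaction energy plus 1.4 kcal/mol, give or take 1.0 kcal/mol (how far that range reaches from its median); both margins are on the correction between the two kinds of energy, neither on the level's own error. This step by the coarser rule: -8.6 kcal/mol unchanged, against -7.7 kcal/mol from the calculation, a gap of 0.9 kcal/mol, inside that rule's margin of 2.8 kcal/mol. The class's rule yields -8.6 kcal/mol plus 1.4 kcal/mol, that is -7.2 kcal/mol, and leaves 0.5 kcal/mol to the computed -7.7 kcal/mol: inside the class's margin of 1.0 kcal/mol; on this step the class's rule is the closer of the two.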